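A synthetic chemist starts with what sits where in the drawing. In `COc1cccc[n:8]1` the atom of interest is the ring nitrogen N8, and a methoxy group sits on the ring carbon right beside it. The partner `[Br:2][CH:6]1CCC1` is a four-membered carbon ring with one bromine on it. That bromine is Br2, and the ring carbon that carries it is C6.

The step as drawn is `COc1cccc[n:8]1.C1C[CH:6]([Br:2])C1>>COc1cccc[n+:8]1[CH:6]1CCC1.[Br-:2]`. N8-C6 forms and C6-Br2 breaks, which leaves a positively charged ring nitrogen and a bromide ion. The step drawn here, read from left to right, is a Menshutkin-type alkylation of an azine at nitrogen by an alkyl halide.

From the structures one would expect the methoxy group to help N8 as a donor but also to get in the way of its attack on C6. The forecaster reasoned that C6 would resist the flattening that an attack from the side opposite Br2 demands. Both effects should push the barrier up. The forecaster argued that the split into two ions would send the bromide off while the new bond was still long. It reasoned that C6-Br2 would be the first of the two bonds to change. The forecaster expected a late transition state because bond breaking would lead and the ions would gain from the medium only once their charge had largely developed. It reasoned that the path would run in one continuous stage with no intermediate between bond breaking and bond forming.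

Now to the calculation. The level is B3LYP-D3(BJ)/ma-def2-SVP (with p functions on hydrogen) in a conductor-like polarizable continuum model of acetonitrile and the energies are given in electronic energy, unless something else is named; a barrier is counted from the complex of the two partners; the geometries were optimised in that medium too. The bond orders are of Wiberg's kind, in the IAO basis.

The two bonds to watch are N8-C6 and C6-Br2, and at 3% of the stretch of the path in which the bonds change the electronic energy at B3LYP-D3(BJ)/ma-def2-SVP (with p functions on hydrogen) in a conductor-like polarizable continuum model of acetonitrile is 9.6 kcal/mol above the complex of the two partners, with N8-C6 at 2.83 Å (bond order 0.02), C6-Br2 at 2.18 Å (0.83).

Where does the transition state lie? The transition state lies at 44% of the stretch of the path in which the bonds change. The blind forecast that the transition state would be late does not hold: judged by how far the bond changes have come at the transition state, 42% on average (under 40% early, over 60% late), the transition state is central; the per cent of the stretch says where it lies on the way, which is another measure.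

How high is the pass? The climb to that point is a barrier in electronic energy above the complex of the two partners at ωB97M-V/def2-TZVP//B3LYP-D3(BJ)/ma-def2-SVP (with p functions on hydrogen) in a conductor-like polarizable continuum model of acetonitrile that comes to 25.8 kcal/mol. The path itself has a barrier in electronic energy above the complex of the two partners at B3LYP-D3(BJ)/ma-def2-SVP (with p functions on hydrogen) in a conductor-like polarizable continuum model of acetonitrile that comes to 20.8 kcal/mol. The blind forecast of 27.0 kcal/mol for the barrier in electronic energy above the complex of the two partners at B3LYP-D3(BJ)/ma-def2-SVP (with p functions on hydrogen) in a conductor-like polarizable continuum model of acetonitrile lies 6.2 kcal/mol over the calculated value.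

Do N8-C6 and C6-Br2 change together or one after the other? C6-Br2 reaches half of its change at 37% of the stretch of the path in which the bonds change, and N8-C6 reaches half of its change at 64% of that stretch. The blind forecast that C6-Br2 would change before N8-C6 along the path holds: along the path C6-Br2 changes before N8-C6.

On C6-Br2 and N8-C6 again, at 51% of the stretch of the path in which the bonds change the electronic energy at B3LYP-D3(BJ)/ma-def2-SVP (with p functions on hydrogen) in a conductor-like polarizable continuum model of acetonitrile is 20.3 kcal/mol above the complex of the two partners, with N8-C6 at 2.29 Å (bond order 0.30), C6-Br2 at 2.75 Å (0.28). The point at 51% of that stretch is not the path's end: its energy stands 39.3 kcal/mol above the minimum at the product end of the path. The calculation gives a -19.0 kcal/mol reaction energy in electronic energy between the minima at the two ends of the path at B3LYP-D3(BJ)/ma-def2-SVP (with p functions on hydrogen) in a conductor-like polarizable continuum model of acetonitrile.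

How many stages does the path have? The blind forecast that the path would run in one stage holds: the path runs in one stage.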